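Which bonds change in the step `FC(F)(F)[C:5]([O:2][CH2:4][C:9]#[CH:6])=[CH2:8]>>FC(F)(F)[C:5](=[O:2])[CH2:8][CH:6]=[C:9]=[CH2:4]`, and what barrier does the calculation give for it?

The trifluoromethyl group sits on C5, the carbon that also carries O2 and the double bond to the methylene end C8. On the other side of O2 stands the methylene carbon C4, and C4 is bonded to C9, the inner carbon of a terminal alkyne whose outer carbon C6 bears one hydrogen. The step drawn here, read from left to right, is a propargyl Claisen-type [3,3]-sigmatropic rearrangement to an allene.

The reactant `[CH:6]#[C:9][CH2:4][O:2][C:5](=[CH2:8])C(F)(F)F` is an ether whose oxygen O2 links the vinyl unit, with its trifluoromethyl group, to the propargyl unit. The reacting atoms run along one chain: C8, C5, O2, C4, C9, C6. Its two ends, C8 and C6, are not bonded in the reactant. At the transition state these reacting atoms form a ring of six atoms.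

One bond forms, C8-C6, and one breaks, O2-C4. The other four bonds of the chain keep their atoms and change order. C5-O2 rises to a double bond, and C8-C5 drops to a single bond. C4-C9 rises to a double bond, and C9-C6 drops from a triple bond to a double bond. The trifluoromethyl group stays on C5, and no hydrogen moves between atoms.

The product `[CH2:4]=[C:9]=[CH:6][CH2:8][C:5](=[O:2])C(F)(F)F` is a ketone with an allene in its chain. Its carbonyl carbon C5 bears O2, the trifluoromethyl group and C8. C8 is now a methylene that links C5 to C6 through the new bond. The allene runs from C6, with its one hydrogen, through the central carbon C9 to the terminal methylene C4.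

Electronic energies in the gas phase, barriers from the reactant at its lowest located minimum; both levels on geometries from B3LYP-D3(BJ)/def2-SVP. This step's barrier reads 24.5 kcal/mol at B3LYP-D3(BJ)/def2-SVP and 29.1 kcal/mol at ωB97M-V/def2-TZVP, a move by +4.6 kcal/mol. Its class, 112 steps computed alike, has a median of +4.7 kcal/mol for that change, with eight of ten from +4.0 kcal/mol to +6.5 kcal/mol: this step lies inside that span. What to allow for on a next step of this class computed alike: 1.8 kcal/mol around the barrier at B3LYP-D3(BJ)/def2-SVP with the class's median added, as in eight of ten or more of these steps. On this step itself 24.5 kcal/mol with the median added gives 29.2 kcal/mol, 0.1 kcal/mol from the 29.1 kcal/mol at ωB97M-V/def2-TZVP: within that allowance.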